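`C/[N:3]=[N+:8](\C)[N-:4]C.[CH:1]#[CH:7]`

Two new bonds have to be made, N3-C1 and N4-C7. Nothing has to be broken outright: N3-N8 drops to a single bond, and C1-C7 passes from the triple bond of `[CH:1]#[CH:7]` to the double bond of `C[N:3]1[CH:1]=[CH:7][N:4](C)[N:8]1C`. In `C/[N:3]=[N+:8](\C)[N-:4]C` a methyl group stands on each of the three nitrogens, N8 carries the formal positive charge, N4 carries the formal negative charge, and N3 is doubly bonded to N8. The two end nitrogens, N3 and N4, take up the two carbons of `[CH:1]#[CH:7]`, so a ring of five atoms closes in `C[N:3]1[CH:1]=[CH:7][N:4](C)[N:8]1C`, with the three nitrogens in a row and C7 joined to C1 by the double bond.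

The saddle point of this step and the minima on both sides were optimised at B3LYP-D3(BJ)/def2-SVP in gas phase. At the saddle point the reacting atoms form a ring of five atoms. The structures alone leave several questions open. How high does the saddle point lie, and what reaction energy belongs to the step? How far do these numbers differ when other levels are applied to the same structures?

Barriers are counted from the separated molecules; unless something else is named they are given in electronic energy, in the gas phase, at B3LYP-D3(BJ)/def2-SVP. The climb to the saddle point comes out as a 14.6 kcal/mol barrier in electronic energy above the separated molecules at B3LYP-D3(BJ)/def2-SVP in the gas phase. For the passage from `C/N=[N+](\C)[N-]C` and `C#C` to `CN1C=CN(C)N1C`, the calculation finds a reaction energy in electronic energy between the separate, relaxed molecules of the two sides at B3LYP-D3(BJ)/def2-SVP in the gas phase that comes to -54.6 kcal/mol.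

Three further levels enter as single points on these optimised structures, taken in turn.

The first of these single points yields a 19.8 kcal/mol barrier in electronic energy above the separated molecules at B3LYP/6-31G(d)//B3LYP-D3(BJ)/def2-SVP in the gas phase. The step as a whole carries a reaction energy in electronic energy between the separate, relaxed molecules of the two sides at B3LYP/6-31G(d)//B3LYP-D3(BJ)/def2-SVP in the gas phase that comes to -49.5 kcal/mol. And the distance from the geometry's own level? Set against B3LYP-D3(BJ)/def2-SVP, B3LYP/6-31G(d)//B3LYP-D3(BJ)/def2-SVP raises the barrier, counted from the separated molecules, by 5.2 kcal/mol, both in electronic energy in the gas phase.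

The second single point assigns the saddle point an 18.8 kcal/mol barrier in electronic energy above the separated molecules at M06-2X/def2-TZVP//B3LYP-D3(BJ)/def2-SVP in the gas phase. For the step as a whole there is a reaction energy in electronic energy between the separate, relaxed molecules of the two sides at M06-2X/def2-TZVP//B3LYP-D3(BJ)/def2-SVP in the gas phase that comes to -52.2 kcal/mol. Measured the same way, set against B3LYP-D3(BJ)/def2-SVP, M06-2X/def2-TZVP//B3LYP-D3(BJ)/def2-SVP raises the barrier, counted from the separated molecules, by 4.2 kcal/mol, both in electronic energy in the gas phase.

The third single point completes the series with a 19.6 kcal/mol barrier in electronic energy above the separated molecules at ωB97X-D/6-311+G(d,p)//B3LYP-D3(BJ)/def2-SVP in the gas phase. Beside it stands a reaction energy in electronic energy between the separate, relaxed molecules of the two sides at ωB97X-D/6-311+G(d,p)//B3LYP-D3(BJ)/def2-SVP in the gas phase that comes to -54.1 kcal/mol. Measured once more in the same way, set against B3LYP-D3(BJ)/def2-SVP, ωB97X-D/6-311+G(d,p)//B3LYP-D3(BJ)/def2-SVP raises the barrier, counted from the separated molecules, by 5.0 kcal/mol, both in electronic energy in the gas phase.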